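`FC(F)(F)C(F)(F)[CH:4]=[CH2:8].Clc1ccc([C:6](=[O:7])[O:1][OH:2])cc1`

The alkene carbon C4 carries one hydrogen and a pentafluoroethyl group, and its partner C8 is a methylene end. In the other molecule, O1 sits on the carbonyl carbon C6, which also bears a benzene ring with a chlorine opposite, and O2 carries H2. The step as drawn is `FC(F)(F)C(F)(F)[CH:4]=[CH2:8].Clc1ccc([C:6](=[O:7])[O:1][OH:2])cc1>>FC(F)(F)C(F)(F)[C@H:4]1[CH2:8][O:2]1.Clc1ccc([C:6]([OH:7])=[O:1])cc1`.

The step drawn here, read from left to right, is an epoxidation of an alkene by a peracid (the Prilezhaev reaction).

Which bonds does the drawing change? O2 leaves O1 and binds both alkene carbons: C8-O2 and C4-O2 form, and O2-O1 breaks. The product `FC(F)(F)C(F)(F)[C@H:4]1[CH2:8][O:2]1` holds a three-membered ring. H2 moves across the acid: O2-H2 breaks and H2-O7 forms. Within the same step, C8-C4 drops to a single bond, C6-O7 drops to a single bond and O1-C6 rises to a double bond.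

How high is the barrier for this change, and how many numbers can one saddle point carry? A convention comes in here: the level here is ωB97M-V/def2-TZVP//B3LYP-D3(BJ)/def2-SVP in the gas phase and the kind of energy electronic energy, save where another is named; a barrier is measured from the separated molecules. For this saddle point the calculation finds a barrier of 28.2 kcal/mol in electronic energy above the separated molecules at ωB97M-V/def2-TZVP//B3LYP-D3(BJ)/def2-SVP in the gas phase.

What does the level of theory do to that number? Keeping the structures of the saddle point and of the minima on both sides as B3LYP-D3(BJ)/def2-SVP gave them, the barrier in electronic energy above the separated molecules in the gas phase is 16.8 kcal/mol at B3LYP-D3(BJ)/def2-SVP, 14.9 kcal/mol at B3LYP-D3(BJ)/6-31G(d), 29.2 kcal/mol at M06-2X/6-31G(d), 28.9 kcal/mol at ωB97X-D/def2-TZVP and 28.2 kcal/mol at ωB97M-V/def2-TZVP.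

How large is each shift against the level that supplied the structures? Taking the pairs in turn, from B3LYP-D3(BJ)/def2-SVP to B3LYP-D3(BJ)/6-31G(d)//B3LYP-D3(BJ)/def2-SVP the barrier, counted from the separated molecules, falls by 1.9 kcal/mol; both barriers are in electronic energy in the gas phase. Next, from B3LYP-D3(BJ)/def2-SVP to M06-2X/6-31G(d)//B3LYP-D3(BJ)/def2-SVP the barrier, counted from the separated molecules, rises by 12.4 kcal/mol; both barriers are in electronic energy in the gas phase. Then from B3LYP-D3(BJ)/def2-SVP to ωB97X-D/def2-TZVP//B3LYP-D3(BJ)/def2-SVP the barrier, counted from the separated molecules, rises by 12.1 kcal/mol; both barriers are in electronic energy in the gas phase.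

What happens to the barrier once a continuum surrounds the molecules? Four such models are at hand. With the first, going from the gas phase to a conductor-like polarizable continuum model of acetonitrile at B3LYP-D3(BJ)/def2-SVP, in electronic energy, lowers the barrier, counted from the separated molecules, by 1.8 kcal/mol. With the second, going from the gas phase to the SMD (solvation model based on density) continuum model of acetonitrile at B3LYP-D3(BJ)/def2-SVP, in electronic energy, lowers the barrier, counted from the separated molecules, by 1.5 kcal/mol. With the third, going from the gas phase to a conductor-like polarizable continuum model of toluene at B3LYP-D3(BJ)/def2-SVP, in electronic energy, moves the barrier, counted from the separated molecules, by 0.9 kcal/mol, which counts as about the same. With the fourth, going from the gas phase to the SMD (solvation model based on density) continuum model of toluene at B3LYP-D3(BJ)/def2-SVP, in electronic energy, moves the barrier, counted from the separated molecules, by 0.3 kcal/mol, which counts as about the same.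

Where does the step lead, once the epoxide ring and the acid `O=C(O)c1ccc(Cl)cc1` stand at the end of the path?

The step shows a reaction energy of -55.6 kcal/mol in electronic energy between the minima at the two ends of the path at B3LYP-D3(BJ)/def2-SVP in the gas phase.

The path has a reaction energy of -55.4 kcal/mol in electronic energy between the minima at the two ends of the path at ωB97M-V/def2-TZVP//B3LYP-D3(BJ)/def2-SVP in the gas phase.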